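A: Start with the reaction as drawn: `c1cc([C:1]2=[CH:8][C@H:7]([SiH3:5])[CH:9]=[CH:2]2)co1>>c1cc([C:1]2=[CH:2][C@@H:9]([SiH3:5])[CH:7]=[CH:8]2)co1`. The carbon ring has five atoms. On the left the silyl group sits on C7, which also carries one hydrogen, and the silicon itself carries three hydrogens. C7 has two ring neighbours, C8 and C9, and each of these carries one hydrogen.

B: And the furan ring?

A: It sits on C1, which is joined to C8 and C2 and carries no hydrogen. The furan ring is attached through a carbon that has no bond to its oxygen. C1 lies across the ring from the pair C7 and C9.

B: Where are the double bonds on the left?

A: One lies between C1 and C8, the other between C9 and C2. The link between C2 and C1 is single, and C7 is joined to both of its ring neighbours by single links.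

B: What is different on the right?

A: The silyl group sits on C9, the ring neighbour of C7, and each of these two carbons carries one hydrogen. So Si5-C9 forms and Si5-C7 breaks. In the ring, C7-C8 rises to a double bond and C2-C1 rises to a double bond, while C9-C2 drops to a single bond and C1-C8 drops to a single bond. The step drawn here, read from left to right, is a [1,5]-sigmatropic shift of a silyl group around a cyclopentadiene ring.

B: Then a few things are open. How high is the climb? Where on the path does the transition state lie? Where does each silicon bond reach the midpoint of its change? And how many stages does the path have?

A: We need the terms for those answers. Unless something else is named, an energy here is an electronic energy at B3LYP-D3(BJ)/def2-SVP in the gas phase, and a barrier is counted from the minimum at the reactant end of the path. Bond orders are Wiberg bond orders in the IAO basis and charges are IAO charges.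

B: Which atoms do we watch along the path?

A: Si5 and its two ring carbons, C7 and C9. In the calculation, at 2% of the stretch of the path in which the bonds change the electronic energy at B3LYP-D3(BJ)/def2-SVP in the gas phase is 2.6 kcal/mol above the minimum at the reactant end of the path, with Si5-C9 at 2.58 Å (bond order 0.07), Si5-C7 at 1.94 Å (0.78).

B: How high is the climb?

A: The calculation gives a 15.0 kcal/mol barrier in electronic energy above the minimum at the reactant end of the path at B3LYP-D3(BJ)/def2-SVP in the gas phase. Beside it stands a 13.6 kcal/mol barrier in electronic energy above the minimum at the reactant end of the path at ωB97M-V/def2-TZVP//B3LYP-D3(BJ)/def2-SVP in the gas phase.

B: And where does the summit of that climb lie?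

A: On this path, the transition state comes at 51% of the stretch of the path in which the bonds change. Judged by how far the bond changes have come, the transition state is central.

B: What do Si5, C7 and C9 look like at that summit?

A: In the computed path, at 51% of the stretch of the path in which the bonds change the electronic energy at B3LYP-D3(BJ)/def2-SVP in the gas phase is 15.0 kcal/mol above the minimum at the reactant end of the path, with Si5-C9 at 2.16 Å (bond order 0.43), Si5-C7 at 2.16 Å (0.43). Past it, the point at 51% of that stretch is not the path's end: its energy stands 14.1 kcal/mol above the minimum at the product end of the path. The step carries a reaction energy of 0.9 kcal/mol in electronic energy between the minima at the two ends of the path at B3LYP-D3(BJ)/def2-SVP in the gas phase.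

B: Where does each silicon bond reach the midpoint of its change?

A: Si5-C9 reaches half of its change at 51% of the stretch of the path in which the bonds change, and Si5-C7 reaches half of its change at 51% of that stretch.

B: And how many stages does the path have?

A: The path runs in one stage.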